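Which bonds have to be made and broken in `[CH2:7]=[N+:9]=[N-:4].CC(=O)O[CH:3]=[C:5](C)C>>CC(=O)O[C@H:3]1[CH2:7][N:9]=[N:4][C:5]1(C)C`? Two bonds form, C7-C3 and N4-C5. No bond breaks as drawn: C7-N9 drops to a single bond and C3-C5 drops to a single bond. N9-N4 is drawn as a double bond on both sides of the arrow.

What are the two molecules on the left? One is diazomethane, a chain of three atoms, C7, N9 and N4, with a positive formal charge on N9 and a negative one on N4. The other is an alkene whose double bond joins C3 and C5. C3 bears one hydrogen and the oxygen of an acetate group, and C5 bears two methyl groups.

Which end of the chain goes to which carbon? As drawn, C7 ends up on C3, the carbon with the acetate oxygen, and N4 ends up on C5, the carbon with the two methyl groups. C7 keeps its two hydrogens and now stands between C3 and N9.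

What does the product look like? Its ring holds five atoms, in the order C3, C7, N9, N4 and C5. N9 and N4 carry no formal charge there, and the double bond between them lies inside the ring. C5 is bonded to N4, C3 and the two methyl carbons. C3 is bonded to its hydrogen, the acetate oxygen, C5 and C7, and it is a stereocentre as drawn. The acetate group itself comes through untouched.

How are the reacting atoms arranged on the way there? C7-C3 and N4-C5 form in the same step, and at the transition state the reacting atoms form a ring of five atoms.

How high is the barrier of this step?

No structure was relaxed in a solvent: each number there rests on single points at the gas-phase geometries and is set against the gas phase; energies are electronic, at B3LYP-D3(BJ)/def2-SVP, the barrier counted from the complex of the two partners; 0.5 kcal/mol or less counts as about the same. The calculation finds for this step a barrier of 21.6 kcal/mol in the gas phase. In the conductor-like model acetonitrile lowers the barrier by 0.5 kcal/mol and toluene lowers it by 0.2 kcal/mol: both count as about the same as in the gas phase. In SMD acetonitrile lowers the barrier by 1.3 kcal/mol and toluene lowers it by 0.9 kcal/mol. Between the conductor-like model and SMD the barrier differs most for acetonitrile: by 0.8 kcal/mol, SMD's being the lower.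

By charge is meant the IAO charge. The labelled atoms are C7, N9 and N4 of the diazomethane chain and C3 and C5 of the alkene double bond; at them C7-C3 and N4-C5 form, C7-N9 and C3-C5 drop to a single bond, and N9-N4 stands drawn as a double bond on both sides. The labelled atoms bear 0.30 e less charge, whatever its sign, at the transition state than at the reactant end of the path. Take 100 steps computed alike whose labelled atoms bear over 0.10 e less charge, signs aside, at the transition state: acetonitrile in the conductor-like model lowers the barrier in 31 of them, leaves it about the same in 36 and raises it in 33; this step is among the 36 with about the same barrier; in SMD acetonitrile lowers this step's barrier.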